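We begin with the frontier orbitals of the two molecules on our board: `N#CC[C:1]#[N+:7][S-:5].CO[C:8]1=[CH:9]CCC1=O>>CO[C@@:8]12C(=O)CC[C@@H:9]1[S:5][N:7]=[C:1]2CC#N`. Partner A is `N#CC[C:1]#[N+:7][S-:5]`, which bears C1, S5 and N7, and partner B is `CO[C:8]1=[CH:9]CCC1=O`, which bears C8 and C9. For partner A the calculation has the HOMO of partner A at -6.3 eV at B3LYP-D3(BJ)/def2-SVP and the LUMO of partner A at -1.1 eV at B3LYP-D3(BJ)/def2-SVP. Partner B comes with the HOMO of partner B at -6.6 eV at B3LYP-D3(BJ)/def2-SVP and the LUMO of partner B at -1.2 eV at B3LYP-D3(BJ)/def2-SVP. Pairing each HOMO with the LUMO across the way, we get a gap of 5.2 eV from the HOMO of partner A to the LUMO of partner B at B3LYP-D3(BJ)/def2-SVP and a gap of 5.4 eV from the HOMO of partner B to the LUMO of partner A at B3LYP-D3(BJ)/def2-SVP. Which way do electrons flow between the partners? Let us hold that question open until we reach the saddle point.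

As drawn, from left to right, this step is a 1,3-dipolar cycloaddition of a nitrile sulfide to an alkene.

Now we read the drawing slowly. Partner A is an open chain: C1 bears a methylene group with a cyano group on it, a triple bond joins C1 to N7, and S5 is bonded to N7, with the formal plus on N7 and the formal minus on S5. Partner B is a five-membered ring with one ketone. In that ring, C8 bears the methoxy group and is bonded to the ketone carbon, C9 bears one hydrogen, and a double bond joins C8 and C9.

Reading across the arrow, C1-C8 forms and S5-C9 forms. C8-C9 drops to a single bond, and C1-N7 is drawn triple on the left and double on the right. The product as drawn has a new five-membered ring holding sulfur and nitrogen, fused to the old ring.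

Do the two new bonds form in one event or in separate ones? How long are they at the saddle point, and how far has each come? In the calculation, along the path the bonds change in one stage. The optimised saddle point has C1-C8 at 2.19 Å and S5-C9 at 2.57 Å at the transition state, on the way to C1-C8 at 1.53 Å at the product end of the path and S5-C9 at 1.86 Å.

Before we speak of progress, a word on our terms: by bond order is meant the Wiberg bond order in the IAO basis, by charge the IAO charge, at B3LYP-D3(BJ)/def2-SVP. C1-C8 has made 30% of its change in bond order at the transition state, and S5-C9 has made 37% of its change in bond order. Where does this structure lie between the two ends? The saddle point is early, with a synchronicity of 0.90 at the transition state.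

Back to our open question on the flow of electrons. At the saddle point we find a net charge of 0.02 e on partner A at the transition state and a net charge of -0.02 e on partner B at the transition state. Sulfur goes from a charge of -0.13 e on S5 at the reactant end of the path to a charge of 0.06 e on S5 at the transition state.

Next come the energies. The setting, unless another is named: electronic energy, ωB97X-D/def2-SVP//B3LYP-D3(BJ)/def2-SVP, the gas phase, with a barrier measured from the complex of the two partners. What does it cost to bend each partner into shape? The electronic distortion energy of partner B at B3LYP-D3(BJ)/def2-SVP in the gas phase, 9.0 kcal/mol, is smaller than that of partner A, 19.5 kcal/mol. Between the bent partners the calculation finds an electronic interaction energy of -29.6 kcal/mol between the two distorted partners at the transition state at B3LYP-D3(BJ)/def2-SVP in the gas phase.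

How high is the climb, then? The answer is a barrier that comes to 20.7 kcal/mol in electronic energy above the complex of the two partners at ωB97X-D/def2-SVP//B3LYP-D3(BJ)/def2-SVP in the gas phase. And where does the step end? The path closes with a reaction energy that comes to -31.1 kcal/mol in electronic energy between the minima at the two ends of the path at ωB97X-D/def2-SVP//B3LYP-D3(BJ)/def2-SVP in the gas phase.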